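How high is the barrier of the step `F[B-:9](F)([CH2:1][CH:8]=[CH2:2])[N+:7](Cc1ccccc1)=[CH2:5]>>F[B:9](F)[N:7](Cc1ccccc1)[CH2:5][CH2:2][CH:8]=[CH2:1]` at each level of theory, when the saddle point and the minima on both sides stay as optimised at one level?

The ring in which the bonds change holds six atoms at the saddle point: B9, C1, C8, C2, C5 and N7, in that sequence around it, and its shape is a boat. In the reactant as drawn, B9 carries two fluorines, the allyl group through C1, and N7. N7 also carries a benzyl group and is double-bonded to C5, and the allyl double bond lies between C2 and C8. B9 bears a formal negative charge and N7 a formal positive one, and the product as drawn has neither. C2-C5 forms and C1-B9 breaks. C8-C1 rises to a double bond, while C2-C8 and N7-C5 each drop to a single bond. B9-N7 is drawn single on both sides. The step drawn here, read from left to right, is a transfer of the allyl group from boron to the imine carbon within the adduct of an allylborane with an imine, over a ring of six, giving an aminoborane.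

The saddle point and the minima on both sides were optimised at B3LYP-D3(BJ)/def2-SVP, and every other level is a single point on those geometries. The level is B3LYP-D3(BJ)/def2-SVP in the gas phase, the energies are given in electronic energy and a barrier is counted from the reactant at its lowest located minimum, unless something else is named. What does each single-point level do to the barrier, and by how much? What barrier stands at each of them? The levels come in this sequence: ωB97X-D/def2-SVP, ωB97X-D/def2-TZVP, ωB97M-V/def2-TZVP, M06-2X/def2-TZVP.

Start with the level that keeps the basis set of the geometry: set against B3LYP-D3(BJ)/def2-SVP, ωB97X-D/def2-SVP//B3LYP-D3(BJ)/def2-SVP raises the barrier, counted from the reactant at its lowest located minimum, by 2.8 kcal/mol; both barriers are in electronic energy in the gas phase. Next stands the same method with the other basis set: set against B3LYP-D3(BJ)/def2-SVP, ωB97X-D/def2-TZVP//B3LYP-D3(BJ)/def2-SVP raises the barrier, counted from the reactant at its lowest located minimum, by 3.8 kcal/mol; both barriers are in electronic energy in the gas phase. Now the basis set stays and the method changes: set against B3LYP-D3(BJ)/def2-SVP, ωB97M-V/def2-TZVP//B3LYP-D3(BJ)/def2-SVP raises the barrier, counted from the reactant at its lowest located minimum, by 4.2 kcal/mol; both barriers are in electronic energy in the gas phase. One further method remains on this basis set: set against B3LYP-D3(BJ)/def2-SVP, M06-2X/def2-TZVP//B3LYP-D3(BJ)/def2-SVP raises the barrier, counted from the reactant at its lowest located minimum, by 3.3 kcal/mol; both barriers are in electronic energy in the gas phase.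

Now the barriers themselves. The reference for all four shifts is a barrier of 12.8 kcal/mol at B3LYP-D3(BJ)/def2-SVP in the gas phase, in electronic energy, above the reactant at its lowest located minimum. The two levels that share a method give a barrier of 15.6 kcal/mol at ωB97X-D/def2-SVP//B3LYP-D3(BJ)/def2-SVP in the gas phase, in electronic energy, above the reactant at its lowest located minimum and a barrier of 16.6 kcal/mol at ωB97X-D/def2-TZVP//B3LYP-D3(BJ)/def2-SVP in the gas phase, in electronic energy, above the reactant at its lowest located minimum. The calculation then has a barrier of 17.0 kcal/mol at ωB97M-V/def2-TZVP//B3LYP-D3(BJ)/def2-SVP in the gas phase, in electronic energy, above the reactant at its lowest located minimum. The sequence closes with a barrier of 16.1 kcal/mol at M06-2X/def2-TZVP//B3LYP-D3(BJ)/def2-SVP in the gas phase, in electronic energy, above the reactant at its lowest located minimum.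

What does the whole step from the adduct to the aminoborane come to? The reference stands at a reaction energy of -23.0 kcal/mol at B3LYP-D3(BJ)/def2-SVP in the gas phase, in electronic energy, between the reactant and the product, each at its lowest located minimum. The two levels that share a method give a reaction energy of -25.3 kcal/mol at ωB97X-D/def2-SVP//B3LYP-D3(BJ)/def2-SVP in the gas phase, in electronic energy, between the reactant and the product, each at its lowest located minimum and a reaction energy of -25.2 kcal/mol at ωB97X-D/def2-TZVP//B3LYP-D3(BJ)/def2-SVP in the gas phase, in electronic energy, between the reactant and the product, each at its lowest located minimum. The calculation then has a reaction energy of -23.5 kcal/mol at ωB97M-V/def2-TZVP//B3LYP-D3(BJ)/def2-SVP in the gas phase, in electronic energy, between the reactant and the product, each at its lowest located minimum. The sequence closes with a reaction energy of -23.7 kcal/mol at M06-2X/def2-TZVP//B3LYP-D3(BJ)/def2-SVP in the gas phase, in electronic energy, between the reactant and the product, each at its lowest located minimum.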